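What comes to mind first on seeing `C[C:5](=[C:2](N)N)/[C:8](C)=[CH:9]\C>>C[C:5]1=[C:8](C)[CH:9](C)[C:2]1(N)N`? The forecaster thought of a thermal electrocyclic closure of four electrons. It pictured the two double bonds of the open chain giving way to one double bond and one new single bond between the chain ends. What can anyone check on the drawing? C2 carries two amino groups, and C5, C8 and C9 each carry a methyl group. C2 is doubly bonded to C5, and C8 is doubly bonded to C9. In the four-membered ring of the drawn product, C2-C9 is a new bond, C5-C8 rises to a double bond, and C2-C5 and C8-C9 each drop to a single bond.

What would that trade cost? The forecaster reasoned that giving up a pi bond for a four-membered ring should make the closure uphill and its barrier high. It argued that the two amino groups on C2 should help the closing transition state as pi donors. Those same groups were expected to steady the open diene through conjugation, and that would partly cancel the help. The forecaster expected a barrier somewhat under that of the unsubstituted diene. The forecaster inferred a late transition state from the uphill closure. It expected C2-C9 at that point to stand nearer the finished bond than the open geometry.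

Three things now have to be known: how high, how long, and where on the path. Before any of that, is there one true saddle point to talk about? The optimised structure has a single imaginary frequency of 399i cm-1. Along the path the bonds change in one stage. A height means nothing until its terms are fixed. Energies are given in electronic energy at B3LYP-D3(BJ)/def2-SVP in the gas phase, unless something else is named, and a barrier is counted from the minimum at the reactant end of the path. How high is the climb, then? The calculation gives a barrier of 43.0 kcal/mol in electronic energy above the minimum at the reactant end of the path at B3LYP-D3(BJ)/def2-SVP in the gas phase. The blind forecast of 37.0 kcal/mol for the barrier in electronic energy above the minimum at the reactant end of the path at B3LYP-D3(BJ)/def2-SVP in the gas phase lies 6.0 kcal/mol under the calculated value. How do the two ends of the path compare? Next comes a reaction energy of 12.2 kcal/mol in electronic energy between the minima at the two ends of the path at B3LYP-D3(BJ)/def2-SVP in the gas phase.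

Now the ring bond. What length does it reach in the end? The computed geometry has C2-C9 at 1.59 Å at the product end of the path. And at the saddle point itself? The optimised geometry shows C2-C9 at 2.23 Å at the transition state. The forecast of 2.12 Å for C2-C9 is 0.11 Å shorter than the calculated value and counts as a hit.

A length speaks for one bond only, and the other three changing bonds need another measure, as do the atoms. For that, the charges are IAO charges and the bond orders are of Wiberg's kind, in the IAO basis. Do the two atoms of the new bond change in charge? The calculation assigns 0.22 e on C2 at the reactant end of the path, then 0.25 e on C2 at the transition state. At the other end of the new bond stand -0.17 e on C9 at the reactant end of the path, then -0.24 e on C9 at the transition state. How far has each bond come? At C2 the calculation shows a C2-C9 bond order of 0.43 beside a C2-C5 bond order of 1.14. The pair at C8 has a C5-C8 bond order of 1.55 beside a C8-C9 bond order of 1.28. C2-C9 stands at 44% of its change in bond order. What remains is the position of the saddle point on the path. The blind forecast that the transition state would be late does not hold: the transition state is central.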